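`O=[C:7]1[O:9][CH2:4][CH:3]=[CH:1][C@@H:2]1Cc1ccccc1`

Two bonds have to be broken, C2-C7 and C4-O9, and four others change their order, as drawn in `O=[C:7]1[O:9][CH2:4][CH:3]=[CH:1][C@@H:2]1Cc1ccccc1>>O=[C:7]=[O:9].c1ccc(C/[CH:2]=[CH:1]/[CH:3]=[CH2:4])cc1`. The step drawn here, read from left to right, is a retro-hetero-Diels-Alder loss of carbon dioxide from a 3,6-dihydro-2-pyranone to a diene. The reactant `O=[C:7]1[O:9][CH2:4][CH:3]=[CH:1][C@@H:2]1Cc1ccccc1` is a six-membered ring of five carbon atoms and one oxygen atom, read round as C7, O9, C4, C3, C1, C2 and back to C7. C7 is the carbonyl carbon of a cyclic ester: it carries a doubly bonded oxygen outside the ring and is singly bonded to the ring oxygen O9 and to C2. O9 links C7 to C4, a methylene group. C4 is attached to C3, and C3 and C1 share the one double bond of the ring; each of these two carbons carries one hydrogen. C2 stands between C1 and C7. It is a stereocentre, drawn with a defined configuration, and it bears one hydrogen and a benzyl group. The benzyl group and the carbonyl oxygen on C7 have no bond on the list of changes.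

Breaking C2-C7 and C4-O9 opens the ring at two places and divides it into two fragments: C7 with its two oxygens, and a chain of four carbons running C2, C1, C3, C4. In the chain, C2-C1 rises to a double bond, C3-C4 rises to a double bond, and C1-C3 drops to a single bond. In the other fragment, O9-C7 rises to a double bond. The products are carbon dioxide `O=[C:7]=[O:9]`, in which C7 bears two doubly bonded oxygens, and the diene `[CH2:4]=[CH:3]/[CH:1]=[CH:2]/Cc1ccccc1`, in which C2 is an alkene carbon with the benzyl group and one hydrogen, drawn trans across C2-C1, and C4 is a terminal methylene.

Both barriers count from the reactant at its lowest located minimum, at B3LYP-D3(BJ)/def2-SVP, with geometries and harmonic frequencies of that level, as an ideal gas at 298.15 K and 1 atm; in this class one molecule passes through the saddle point. The Gibbs free energy of activation is the electronic barrier plus the changes in zero-point energy and thermal enthalpy, plus the entropy term, which is minus the temperature times the change in entropy. This reaction's barrier: 39.0 kcal/mol in electronic energy, 36.6 kcal/mol in free energy; the correction is -2.4 kcal/mol. Over 491 counted reactions of the class: a median of -2.2 kcal/mol, -2.9 kcal/mol to -1.4 kcal/mol for four in five; here it lies inside that range. A margin of 0.8 kcal/mol around the electronic barrier less 2.2 kcal/mol took in at least four in five of these reactions: keep it for a further reaction. For this reaction the median correction gives 36.8 kcal/mol, the computed barrier 36.6 kcal/mol: a gap of 0.2 kcal/mol, inside the margin.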